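`C[C:7](/[CH:8]=[C:3](/c1c(F)c(F)c(F)c(F)c1F)[CH:5]=[CH2:2])=[C:4]=O`

Notes to self on one ring closure. Start with what sits where. C4 is the central carbon of a ketene, double-bonded to oxygen and to C7. C7 carries a methyl group and is joined to C8, a CH that is double-bonded to C3. C3 bears a pentafluorophenyl ring and is joined to C5, and C5 is a CH double-bonded to C2, a terminal methylene. The step as drawn is `C[C:7](/[CH:8]=[C:3](/c1c(F)c(F)c(F)c(F)c1F)[CH:5]=[CH2:2])=[C:4]=O>>C[C:7]1=[CH:8][C:3](c2c(F)c(F)c(F)c(F)c2F)=[CH:5][CH2:2][C:4]1=O`.

The step drawn here, read from left to right, is a six-electron ring closure of a dienylketene to a cyclohexa-2,4-dienone.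

Reading across the arrow: C4-C2 forms, which joins the two ends of the chain. The product is a ketone with a six-membered carbon ring. In the drawing, C4-C7, C8-C3 and C5-C2 each drop to a single bond, while C7-C8 and C3-C5 each rise to a double bond.

What is open? How high is the climb to the saddle point of this closure? How far does that figure move when the energy method changes and the structures stay put? What does a continuum solvent do to it? And where does the step end up in energy?

Convention, so I don't mix things up later: barriers are counted from the minimum at the reactant end of the path; unless something else is named they are given in electronic energy, in the gas phase, at ωB97M-V/def2-TZVP//B3LYP-D3(BJ)/def2-SVP. For this ring closure, the calculation has a barrier in electronic energy above the minimum at the reactant end of the path at ωB97M-V/def2-TZVP//B3LYP-D3(BJ)/def2-SVP in the gas phase that comes to 9.0 kcal/mol.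

Now the other levels, side by side. Keeping the structures of the saddle point and of the minima on both sides as B3LYP-D3(BJ)/def2-SVP gave them, the barrier in electronic energy above the minimum at the reactant end of the path in the gas phase is 5.4 kcal/mol at B3LYP-D3(BJ)/def2-SVP, 5.0 kcal/mol at B3LYP-D3(BJ)/6-31G(d), 5.3 kcal/mol at PBE0-D3(BJ)/def2-TZVP, 9.2 kcal/mol at ωB97X-D/6-311+G(d,p) and 9.0 kcal/mol at ωB97M-V/def2-TZVP.

Next, each shift against the level that supplied the geometries. In electronic energy in the gas phase, the change from B3LYP-D3(BJ)/def2-SVP to B3LYP-D3(BJ)/6-31G(d)//B3LYP-D3(BJ)/def2-SVP moves the barrier, counted from the minimum at the reactant end of the path, by 0.3 kcal/mol, which counts as about the same. Second comparison: in electronic energy in the gas phase, the change from B3LYP-D3(BJ)/def2-SVP to PBE0-D3(BJ)/def2-TZVP//B3LYP-D3(BJ)/def2-SVP moves the barrier, counted from the minimum at the reactant end of the path, by 0.1 kcal/mol, which counts as about the same. Third comparison: in electronic energy in the gas phase, the change from B3LYP-D3(BJ)/def2-SVP to ωB97X-D/6-311+G(d,p)//B3LYP-D3(BJ)/def2-SVP raises the barrier, counted from the minimum at the reactant end of the path, by 3.8 kcal/mol.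

Solvent comes last. Going from the gas phase to a conductor-like polarizable continuum model of acetonitrile at B3LYP-D3(BJ)/def2-SVP, in electronic energy, moves the barrier, counted from the minimum at the reactant end of the path, by 0.1 kcal/mol, which counts as about the same. With the other model, going from the gas phase to the SMD (solvation model based on density) continuum model of acetonitrile at B3LYP-D3(BJ)/def2-SVP, in electronic energy, moves the barrier, counted from the minimum at the reactant end of the path, by 0.2 kcal/mol, which counts as about the same.

Then the second solvent, again with both models. Going from the gas phase to a conductor-like polarizable continuum model of toluene at B3LYP-D3(BJ)/def2-SVP, in electronic energy, moves the barrier, counted from the minimum at the reactant end of the path, by 0.0 kcal/mol, which counts as about the same. With the other model, going from the gas phase to the SMD (solvation model based on density) continuum model of toluene at B3LYP-D3(BJ)/def2-SVP, in electronic energy, moves the barrier, counted from the minimum at the reactant end of the path, by 0.3 kcal/mol, which counts as about the same.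

Last question: where the step leads.

The closure shows a reaction energy in electronic energy between the minima at the two ends of the path at B3LYP-D3(BJ)/def2-SVP in the gas phase that comes to -33.8 kcal/mol.

The closure shows a reaction energy in electronic energy between the minima at the two ends of the path at ωB97M-V/def2-TZVP//B3LYP-D3(BJ)/def2-SVP in the gas phase that comes to -34.0 kcal/mol.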